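Take the step as drawn: `c1[n:9]c2c(noc2c(n1)OC1CCN(C(OC(C)C)=O)CC1)-c1ccc(S(=O)(=O)C)cc1.C[CH2:6][Br:4]>>C(C)(C)OC(N1CCC(CC1)Oc1nc[n+:9](c2c(noc21)-c1ccc(cc1)S(C)(=O)=O)[CH2:6]C)=O.[Br-:4]`. On one side stands C6, a methylene carbon that carries a methyl group and Br4. On the other stands N9, a ring nitrogen bonded to the ring carbon that bears a hydrogen between the two ring nitrogens, and to a fusion carbon. That fusion carbon is joined to the ring carbon carrying the aryl group with the methylsulfonyl substituent. N9-C6 forms and C6-Br4 breaks. In the product N9 bears a positive formal charge, and Br4 stands as bromide.

In kind, the step is an SN2 attack on an alkyl halide by the ring nitrogen of a pyridine-type ring.

What has to be known? How high is the barrier of this step, and which number is meant by "the barrier"? In what kind of energy is it given, and from which zero?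

Any figure needs its terms, and here gas-phase electronic energy is meant, measured from the separated molecules, unless noted. Energies and geometries were computed with OrbMol v2, a neural network potential. On those terms the calculation places the saddle point at a 29.2 kcal/mol barrier in electronic energy above the separate molecules. The barrier belongs to one initial conformer.

Is bare electronic energy enough, though? What do the vibrations add? In the treatment of low modes after Grimme, each vibration's entropy lies between that of a harmonic oscillator and that of a free rotor, the softer the vibration the closer to the rotor, while zero-point energy and enthalpy stay harmonic. With the vibrations included, free energy (low modes after Grimme, 298 K, 1 atm) in place of electronic energy lifts the barrier counted from the isolated molecules by 13.2 kcal/mol. That leaves a 42.4 kcal/mol barrier in free energy above the isolated molecules.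

A sceptic also asks from where the count is made: from the two molecules apart, or from the pair they form? For the second zero the calculation finds a 36.2 kcal/mol barrier in electronic energy above the complex of both partners. From the complex of the two partners the electronic barrier is 7.0 kcal/mol higher than from the isolated molecules. In free energy the same zero carries a 36.1 kcal/mol barrier in free energy above the two partners' complex. The potential was built to copy ωB97M-V with def2-TZVPD.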